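Start with the groups on the reacting atoms, which you can read straight from the drawing: `CC[C@@H:1](CC(C)C)[C:7](=O)[CH:5]=[N+:2]=[N-:3]>>CC[C@@H:1](CC(C)C)[CH:5]=[C:7]=O.[N:2]#[N:3]`. As drawn, from left to right, this step is a Wolff rearrangement. What do you see on the left? One molecule, a diazo ketone. C1 is a stereocentre; it carries a hydrogen, an ethyl group and an isobutyl group, and it is bonded to the carbonyl carbon C7. C7 bears the carbonyl oxygen and is joined on its other side to C5. And C5? It carries one hydrogen and the diazo group, with a formal positive charge on N2 and a formal negative charge on N3. What do you see on the right? Two molecules: a ketene, its chain running from C5 through C7 to the oxygen, and dinitrogen, which carries no formal charges. Which bond is new? C1-C5 forms, and you find C5 bearing C1 and its hydrogen. Which bonds are gone? C1-C7 breaks, and C5-N2 breaks. C7-C5 rises to a double bond. N2-N3, drawn double on the left, is the triple bond on the right. The two levels differ in how the energy is computed, not in the structures: the geometries are those of B3LYP-D3(BJ)/def2-SVP; the comparison is of electronic energies in the gas phase; by reaction energy is meant the difference between the separate, relaxed molecules of the two sides. This step's reaction energy reads -21.6 kcal/mol at B3LYP-D3(BJ)/def2-SVP and -27.1 kcal/mol at B3LYP-D3(BJ)/def2-TZVP; that is a shift of -5.5 kcal/mol. Within the class, over 110 counted steps, the shift has a median of -5.9 kcal/mol, eight of ten from -6.4 kcal/mol to -5.3 kcal/mol; this step is among those counted and lies inside that span. On a further step of the class, take 5.9 kcal/mol off its reaction energy at B3LYP-D3(BJ)/def2-SVP to estimate the one at B3LYP-D3(BJ)/def2-TZVP, usually to within 0.6 kcal/mol, that span's farthest reach from its median; that margin is on the change of level alone. Worked on this step, -21.6 kcal/mol less 5.9 kcal/mol makes -27.5 kcal/mol; at B3LYP-D3(BJ)/def2-TZVP the calculation gives -27.1 kcal/mol; the two values lie 0.4 kcal/mol apart, inside the margin.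

How often such an estimate holds was counted on some computed cases of the class; for further cases it may hold less often.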